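`C[C:6](C)=[S+:1][O-:8].FC(F)(F)[C:4]#[CH:5]`

Two methyl groups sit on C6 of `C[C:6](C)=[S+:1][O-:8]`, and C6 carries no hydrogen. C6 is doubly bonded to S1, which bears the formal positive charge, and S1 is singly bonded to O8, which bears the formal negative charge. In `FC(F)(F)[C:4]#[CH:5]` a trifluoromethyl group sits on C4, and C5, the other end of the triple bond, bears one hydrogen. The two molecules combine to give `C[C:6]1(C)[S:1][O:8][C:4](C(F)(F)F)=[CH:5]1`. As drawn, from left to right, this step is a 1,3-dipolar cycloaddition of a sulfine (a thiocarbonyl oxide) to an alkyne. The three-atom chain of the sulfine runs from C6 through S1 to O8, and its two ends are the atoms that meet the alkyne. Two bonds form. C6-C5 joins the carbon with the two methyl groups to the alkyne carbon with the hydrogen, and O8-C4 joins the oxygen to the alkyne carbon with the trifluoromethyl group. C6-S1 drops to a single bond, and the triple bond C5-C4 becomes a double bond. At the saddle point the reacting atoms form a ring of five atoms. The product contains a new five-membered ring in which sulfur and oxygen are neighbours and the formal charges are gone. In that ring, C6 is a saturated carbon with its two methyl groups, and the remaining double bond links C4, which now bears oxygen and the trifluoromethyl group, to C5, which keeps its hydrogen. Counted from the separated molecules: electronic energies, gas phase, geometries from B3LYP-D3(BJ)/def2-SVP throughout. At M06-2X/def2-TZVP this step's barrier is 21.9 kcal/mol, at ωB97M-V/def2-TZVP 21.4 kcal/mol: a move by -0.5 kcal/mol. Among the 511 steps of its class computed alike the median move is -0.5 kcal/mol; between -1.1 kcal/mol and +0.2 kcal/mol lie eight of ten: this step lies inside that span. The class's median move, -0.5 kcal/mol, is small: what counts on a next step of this class computed alike is the allowance: the barrier at M06-2X/def2-TZVP with the median added came within 0.7 kcal/mol of the barrier at ωB97M-V/def2-TZVP in eight of ten or more of these steps. For this step the sum is 21.4 kcal/mol and the barrier at ωB97M-V/def2-TZVP 21.4 kcal/mol: 0.0 kcal/mol apart, within the allowance.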